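Step as drawn: `CC(=O)[C:6]#[N+:2][O-:7].C[C:8]#[C:4]C=O>>CC(=O)[c:6]1[n:2][o:7][c:4](C=O)[c:8]1C`.

Start with what hangs on the reacting atoms. C6 carries an acetyl group and is tied to N2 by a triple bond. N2 bears the formal positive charge and O7, at the end of the chain, the formal negative one, so this partner is a nitrile oxide with a carbonyl group right next to the reacting carbon. The other partner is an alkyne with two different ends: C8 carries a methyl group and C4 carries a formyl group. Neither alkyne carbon has a hydrogen on it.

Now the bonds. C6 bonds to C8 and O7 bonds to C4. Those two new bonds close the product's ring, which has five atoms, running C6, N2, O7, C4, C8 and back to C6. The ring is an isoxazole, and the formal charges of the nitrile oxide are gone from the drawing. The alkyne's ends differ, so two orientations can be drawn; the one here pairs O7 with the formyl-bearing C4 and C6 with the methyl-bearing C8. The substituents come along as they are: in the product the acetyl group stands on C6, the methyl group on C8 between the two other substituted ring carbons, and the formyl group on C4 next to the ring oxygen. C6-N2, a triple bond as drawn, drops to a double bond, and C8-C4 drops to a double bond as well. N2-O7 stays drawn as a single bond on both sides. Both new bonds belong to the same step, and at its saddle point the reacting atoms form a ring of five atoms.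

What I want on record is how high that saddle point lies.

Energies are electronic, at B3LYP-D3(BJ)/def2-SVP; the barrier is counted from the complex of the two partners; each number in a solvent rests on single points at the gas-phase geometries and is set against the gas phase; 0.5 kcal/mol or less counts as about the same. The calculation gives this ring closure a barrier of 15.3 kcal/mol in the gas phase. In acetonitrile the conductor-like model raises the barrier by 0.8 kcal/mol and SMD raises it by 1.2 kcal/mol. In toluene the conductor-like model raises the barrier by 0.5 kcal/mol and SMD raises it by 1.1 kcal/mol: the first counts as about the same as in the gas phase. Between the two solvents in the conductor-like model the barrier differs by 0.3 kcal/mol, which counts as about the same. Charges are IAO charges. The labelled atoms are C6, N2 and O7 of the nitrile oxide and C8 and C4 of the alkyne: C6-C8 and O7-C4 are the new bonds, and C6-N2 and C8-C4 each drop to a double bond. Signs aside, the labelled atoms bear 0.25 e less charge at the transition state than at the reactant end of the path. In every 100 steps computed alike whose labelled atoms bear over 0.10 e less charge, signs aside, at the transition state, acetonitrile in the conductor-like model lowers the barrier in 31, raises it in 33 and leaves it about the same in 36: this step belongs to the 33 with the higher barrier; in SMD acetonitrile raises this step's barrier.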